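One group is all that separates these two reactions: the carbon bonded to the aldehyde carbon carries a fluorine atom in one and a 4-bromophenyl group in the other. The fluoro member is drawn as `C/[CH:8]=[CH:1]/[CH:9]=[CH:7]/Cl.FC[CH:5]=[O:2]>>C[C@H:8]1[CH:1]=[CH:9][C@@H:7](Cl)[C@H:5](CF)[O:2]1`. The 4-bromophenyl member keeps the diene `C/C=C/C=C/Cl` and replaces the aldehyde `O=CCF` with `O=CCc1ccc(Br)cc1`.

A sceptic wants to see where that change stands relative to the reacting atoms, and the drawing can settle this. C7-C5 and C8-O2 form, and the product holds a ring of six atoms: C5, O2, C8, C1, C9 and C7. C5-O2 drops to a single bond, C9-C1 rises to a double bond, and C7-C9 and C1-C8 drop to single bonds. The varied group stands on the carbon next to C5, and that carbon itself gains and loses no bond.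

Two things are open. Does the barrier respond to the swap at all? And does anything at the reacting atoms differ between the two members?

An energy needs a convention: what follows is electronic energy at ωB97M-V/def2-TZVP on geometries from B3LYP-D3(BJ)/def2-SVP in the gas phase, with each barrier counted from the separated molecules, wherever nothing else is named. For this pair, going from the fluoro member to the 4-bromophenyl member lowers the barrier in electronic energy above the separated molecules at ωB97M-V/def2-TZVP//B3LYP-D3(BJ)/def2-SVP in the gas phase by 1.1 kcal/mol, from 21.0 kcal/mol to 19.9 kcal/mol.

That number alone leaves the saddle point unseen, and the structures there have to be inspected member by member. Bond orders are Wiberg bond orders in the IAO basis and charges are IAO charges, at B3LYP-D3(BJ)/def2-SVP.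

Where on the path does the saddle point sit? The transition state is central in both members.

The bond to ask about to begin with is C7-C5, which reaches the atom beside the varied group; then comes C8-O2, at the oxygen end of the new ring. How long is each in the two members, and what charges stand on C7, C8 and O2? The two members are about the same in the C7-C5 distance, the C8-O2 distance, the charge on C7, the charge on C8 and the charge on O2, all at the transition state.

That leaves C5 itself, the atom beside the varied group. What charge does it carry in each member? The optimised structures have 0.14 e on C5 at the transition state of the fluoro member and 0.16 e on C5 at the transition state of the 4-bromophenyl member.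

Where does the step end? The reaction energy in electronic energy between the separate, relaxed molecules of the two sides at ωB97M-V/def2-TZVP//B3LYP-D3(BJ)/def2-SVP in the gas phase for the fluoro member, -30.7 kcal/mol, and that for the 4-bromophenyl member, -30.8 kcal/mol, are about the same.

One check remains, on the method behind the barriers. The barrier in electronic energy above the separated molecules at B3LYP-D3(BJ)/def2-SVP in the gas phase for the fluoro member, 14.1 kcal/mol, and that for the 4-bromophenyl member, 13.6 kcal/mol, are about the same.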